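`COC(=O)[CH:9]=[N+:4]=[N-:6].C[C:7]([N+](=O)[O-])=[CH2:3]`

The bonds change within a ring of five atoms: C9, N4 and N6 of the diazo ester and C7 and C3 of the nitroalkene. The diazo compound `COC(=O)[CH:9]=[N+:4]=[N-:6]` carries its ester group on C9, which is drawn with a double bond to the positively charged N4, and N4 in turn is drawn with a double bond to the negatively charged terminal N6. The alkene `C[C:7]([N+](=O)[O-])=[CH2:3]` has an unsubstituted methylene end, C3, joined by a double bond to C7, and C7 bears both a methyl group and the nitro group. In the product `COC(=O)[C@@H:9]1[N:4]=[N:6][C@:7](C)([N+](=O)[O-])[CH2:3]1` these five atoms make up a five-membered ring. Reading the drawn structures against one another gives the list of changes. C9-C3 forms, joining the ester-bearing carbon to the methylene carbon. N6-C7 forms, joining the terminal nitrogen to the carbon that holds the methyl and nitro groups. C9-N4 drops to a single bond, and C3-C7 drops to a single bond. N4 and N6 stay joined by a double bond in the drawing, and the formal charges on the two nitrogen atoms are gone in the product. C9 and C7 become stereocentres in the ring.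

The structures leave several matters open. How long are the two new bonds at the reactant end of the path, and what does the energy amount to there? Where on the path does the transition state lie? Which of the two new bonds has come further at that place? Does the path show one stage or several? How high is the barrier?

Two conventions are needed for what comes next. For the bonds, bond orders are Wiberg bond orders in the IAO basis. For the energies, barriers are counted from the complex of the two partners; unless something else is named they are given in electronic energy, in the gas phase, at B3LYP-D3(BJ)/def2-SVP.

The walk begins at the reactant end, where the things to look at are the two gaps that must close, from C9 to C3 and from N6 to C7. In the calculation, at 1% of the stretch of the path in which the bonds change the electronic energy at B3LYP-D3(BJ)/def2-SVP in the gas phase is 8.7 kcal/mol above the complex of the two partners, with C9-C3 at 2.61 Å (bond order 0.07), N6-C7 at 2.74 Å (0.03).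

The next matter is the position of the saddle point. On the computed path, the transition state lies at 37% of the stretch of the path in which the bonds change, and judged by how far the bond changes have come, the transition state is early. The two ends of the closing ring can be set side by side at this place: C9-C3 is further along than N6-C7 at the transition state. The height of the saddle point is a barrier in electronic energy above the complex of the two partners at B3LYP-D3(BJ)/def2-SVP in the gas phase that comes to 18.3 kcal/mol. A single-point energy on the same geometry yields a barrier in electronic energy above the complex of the two partners at ωB97M-V/def2-TZVP//B3LYP-D3(BJ)/def2-SVP in the gas phase that comes to 20.0 kcal/mol.

As for the form of the path, along the path the bonds change in one stage. The progress of each new bond can also be located on its own scale. For the carbon-carbon contact, C9-C3 reaches half of its change at 41% of the stretch of the path in which the bonds change. For the nitrogen-carbon contact, N6-C7 reaches half of its change at 60% of that stretch.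

Beyond the saddle point the same two distances remain the things to watch, along with the bond orders that go with them and the energy on the product side of the summit. There, at 51% of the stretch of the path in which the bonds change the electronic energy at B3LYP-D3(BJ)/def2-SVP in the gas phase is 15.0 kcal/mol above the complex of the two partners, with C9-C3 at 1.92 Å (bond order 0.66), N6-C7 at 2.26 Å (0.38).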